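The forecaster's first thought on seeing `COC(=O)C[N+:3](=[CH2:7])[O-:5].CC(=O)[C:1](C)=[CH2:4]>>COC(=O)C[N:3]1[CH2:7][C@:1](C)(C(C)=O)[CH2:4][O:5]1` was that a dipole with no substituent on its carbon should be small and quite reactive. As drawn, from left to right, this step is a 1,3-dipolar cycloaddition of a nitrone to an alkene. Partner A is `[CH2:7]=[N+:3]([O-:5])CC(=O)OC`, which bears N3, O5 and C7, and partner B is `[CH2:4]=[C:1](C)C(C)=O`, which bears C1 and C4. Partner A carries formal charges, plus on N3 and minus on O5, and C7 is joined to N3 by a double bond. Partner B has C1 double-bonded to C4, with an acetyl group and a methyl group on C1. C7-C1 and O5-C4 are the two bonds that form, and they close a five-membered ring of N3, C7, C1, C4 and O5. C7-N3 drops to a single bond, and C1-C4 drops to a single bond. In the product C1 still carries the methyl group and the acetyl group, while C4 is a methylene carbon bonded to O5.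

The forecaster reasoned that the ketone conjugated with the double bond should activate partner B toward the dipole. It reasoned that C1 would become a quaternary carbon and that the forming C7-C1 bond should therefore meet resistance. The forecaster expected the acetyl group and the methyl group on C1 to make that end the harder one to reach. The forecaster judged C4 to be unencumbered and to be the more electrophilic end of the conjugated system. The forecaster concluded that O5 could approach C4 closely, so O5-C4 should be the shorter of the two forming bonds and C7-C1 the longer. Both distances were expected to stay remote from their final values, and the forecaster concluded that the transition state would be central. The quaternary centre should push the barrier up, whereas the small dipole and the activated alkene should pull it down.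

The path has a single stage. The question now is how close the two new contacts come at the saddle point. On the carbon-carbon side, the optimised structure has a C7-C1 distance of 2.28 Å at the transition state. The forecast of 2.38 Å for C7-C1 came out 0.10 Å too long, which counts as a hit. The yardstick for that contact is a C7-C1 distance of 1.58 Å at the product end of the path. The carbon-oxygen contact comes next, and the calculation places it at an O5-C4 distance of 1.93 Å at the transition state. The forecast of 2.08 Å for O5-C4 came out 0.15 Å too long, which counts as a hit. Its yardstick is an O5-C4 distance of 1.44 Å at the product end of the path.

How much bonding has developed by then? The bond orders are of Wiberg's kind, in the IAO basis and the charges are IAO charges, at B3LYP-D3(BJ)/def2-SVP. In bond-order terms, the bond order of C7-C1 at the transition state, 0.31, is smaller than that of O5-C4, 0.47. Inside the partners, the saddle point has C7-N3 with a bond order of 1.42 at the transition state, C1-C4 with a bond order of 1.39 and N3-O5 with a bond order of 1.17. Measured against the whole path, C7-C1 has made 33% of its change in bond order, and O5-C4 has made 47% of its change in bond order. The two forming bonds have made 40% of their change in bond order on average. The same structure carries a synchronicity of 0.82 at the transition state. As for where the saddle point stands on the path, the blind forecast that the transition state would be central does not hold: the saddle point is early.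

Charge crosses between the partners at this point. Partner A has given up 0.09 e of charge at the transition state, and partner B has taken up 0.09 e of charge at the transition state. The carbon end of partner A runs from C7 with a charge of -0.27 e at the reactant end of the path to C7 with a charge of -0.17 e at the transition state. Its oxygen end runs from O5 with a charge of -0.49 e at the reactant end of the path to O5 with a charge of -0.40 e at the transition state. On partner B, the atom bearing the acetyl group runs from C1 with a charge of -0.06 e at the reactant end of the path to C1 with a charge of -0.10 e at the transition state. Its methylene end runs from C4 with a charge of -0.21 e at the reactant end of the path to C4 with a charge of -0.16 e at the transition state.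

Energies come last. Unless something else is named, an energy here is an electronic energy at ωB97M-V/def2-TZVP on geometries from B3LYP-D3(BJ)/def2-SVP in the gas phase and a barrier is counted from the separated molecules. Measured between its two sides, the step has a reaction energy that comes to -33.5 kcal/mol between the separate, relaxed molecules of the two sides, in electronic energy at ωB97M-V/def2-TZVP//B3LYP-D3(BJ)/def2-SVP in the gas phase. Reshaping the partners for the saddle point has a price. The electronic distortion energy of partner A at B3LYP-D3(BJ)/def2-SVP in the gas phase, 14.0 kcal/mol, is larger than that of partner B, 11.9 kcal/mol. Against that price stands an electronic interaction energy of -25.1 kcal/mol between the two distorted partners at the transition state at B3LYP-D3(BJ)/def2-SVP in the gas phase. The climb to the saddle point comes out as a 6.7 kcal/mol barrier above the separated molecules, in electronic energy at ωB97M-V/def2-TZVP//B3LYP-D3(BJ)/def2-SVP in the gas phase. The blind forecast of 15.5 kcal/mol for the barrier in electronic energy above the separated molecules at ωB97M-V/def2-TZVP//B3LYP-D3(BJ)/def2-SVP in the gas phase came out 8.8 kcal/mol too high.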